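`[CH3:9][OH:4].FC(F)(F)[C:5](C1OCCO1)=[O:3]>>[CH2:9]=[O:4].FC(F)(F)[C@H:5](C1OCCO1)[OH:3]`

`[CH3:9][OH:4].N#Cc1cccc([C:5](C(F)(F)F)=[O:3])c1>>[CH2:9]=[O:4].N#Cc1cccc([C@@H:5](C(F)(F)F)[OH:3])c1`

Read from left to right, both reactions drawn here are of one class: each is an uncatalysed transfer of two hydrogens from an alcohol to a carbonyl group.

The single change between the two structures is the group on C5: a 1,3-dioxolan-2-yl ring in the 1,3-dioxolan-2-yl member, a 3-cyanophenyl ring in the 3-cyanophenyl member. Each group is joined directly to C5, an atom that gains a bond in the reaction. The dioxolane is a saturated five-membered ring with two oxygens, attached through the ring carbon that lies between them. The 3-cyanophenyl group is a six-membered aromatic carbon ring, and its cyano group stands meta to the point of attachment. Everything else in the drawings is common to both members. The alcohol is methanol, in which C9 bears H9 and O4 bears H4. The carbonyl partner is a trifluoromethyl ketone: C5 is double-bonded to O3 and also bears a trifluoromethyl group. The bonds H9-C9 and O4-H4 break, and the bonds H9-C5 and H4-O3 form. H9 thus passes from carbon to carbon, and H4 passes from oxygen to oxygen. C9-O4 rises to a double bond, and C5-O3 drops to a single bond. One product is formaldehyde. The other is a secondary alcohol, in which C5 bears the former H9, the trifluoromethyl group, the varied group and a hydroxyl group made up of O3 and the former H4.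

The barriers are told in electronic energy, in the gas phase; the two barriers have one kind of zero: the separated molecules; a gap is called only where it is larger than 1.0 kcal/mol; both levels are asked on one set of geometries, optimised at B3LYP-D3(BJ)/def2-SVP. The barriers at M06-2X/def2-TZVP are 22.0 kcal/mol for the 1,3-dioxolan-2-yl member and 28.5 kcal/mol for the 3-cyanophenyl member; the gap is 6.5 kcal/mol, and the lower barrier is the 1,3-dioxolan-2-yl member's. For the 1,3-dioxolan-2-yl member the barrier at ωB97M-V/def2-TZVP is 23.6 kcal/mol, for the 3-cyanophenyl member it is 29.6 kcal/mol; the gap is 6.0 kcal/mol, and the lower barrier is the 1,3-dioxolan-2-yl member's. Between M06-2X/def2-TZVP and ωB97M-V/def2-TZVP the two barriers move by +1.6 kcal/mol (the 1,3-dioxolan-2-yl member) and +1.1 kcal/mol (the 3-cyanophenyl member); taken as the 3-cyanophenyl member's barrier less the 1,3-dioxolan-2-yl member's, the gap is +6.5 kcal/mol at M06-2X/def2-TZVP and +6.0 kcal/mol at ωB97M-V/def2-TZVP, a move of 0.5 kcal/mol. Taking the counted pairs of the class together, 250 pairs of 226 reactions, 1.3 kcal/mol is the median size of a barrier's move and 0.2 kcal/mol that of a gap's; eight of ten gaps move by 0.3 kcal/mol or less; counted over the 124 pairs whose gap is called at M06-2X/def2-TZVP: the same order at ωB97M-V/def2-TZVP in 112, the other order in none, too close to call in 12; this pair is among those counted. With a further pair of the class in view, carry the gap over from M06-2X/def2-TZVP to ωB97M-V/def2-TZVP unchanged and allow 0.3 kcal/mol, which covers eight cases of ten; against a gap's 0.2 kcal/mol, a barrier's own median move is 1.3 kcal/mol: twice as much or more; these numbers are on the change of level alone, not on how true either level is. The gap of this pair moves by 0.5 kcal/mol, which lies beyond the 0.3 kcal/mol of eight in ten; the 1,3-dioxolan-2-yl member has the lower barrier at M06-2X/def2-TZVP and at ωB97M-V/def2-TZVP alike: the order holds.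

How often such an estimate holds was counted on some computed cases of the class; for further cases it may hold less often.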